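Here is the molecule you asked about: `c1cn(-c2n[c:9]([c:5]([n:1]([c:7]2=O)[CH2:8][CH:6]2CC2)-[c:2]2[c:13]([F:4])cc(F)c[c:12]2[F:3])[Cl:11])nc1` Begin at the carbonyl oxygen on C7, in the six-membered ring that holds N1 and a second nitrogen. The next ring carbon carries a five-membered ring with two adjacent nitrogens, attached through one of them. Continue past the second ring nitrogen to C9, then step on to C5. There the walk leaves the ring along C5-C2, the bond you are asking about, and enters a benzene ring carrying three fluorines, one of them on the carbon opposite C2. Back on N1, the methylene C8 links the ring to a cyclopropyl group at C6. What happens here is the passage of two linked aromatic rings through a common plane. Around C5-C2, C9 bears a chlorine, N1 bears a methylene carbon, C13 bears a fluorine and C12 bears a fluorine. The drawing leaves some things open. How far do the rings turn against each other? Which atoms meet as they pass, and how near do they come? Does the group on N1 stay put? What does the passage cost, and does the finish lie level with the start? OrbMol v2 (a neural network potential) produced both geometries and energies. Take the shape first. At the outset the twist of one ring against the other is about 80°, at the top 5°, at the finish about 80°. At the top C9 faces C12 and N1 faces C13, and at the top the torsion C9-C5-C2-C13 comes to 169°. One ring is symmetric about the axis in the drawing, so a turn in the opposite sense brings equivalent atoms together; it was not computed. Now the contacts. Where C9 passes C12, the nearest approach is Cl11···F3 at 2.64 Å. Where N1 passes C13, H8···F4 closes to 2.19 Å at the top. At the outset the angle N1-C5-C2 is 120°, at the top 118°, at the finish 120°. The group joined through N1-C8 turns as well, and at the top the torsion angle C7-N1-C8-C6 comes to 148°. Last come the energies. The scale is gas-phase electronic energy, from the starting form. The path runs through a saddle point 34.3 kcal/mol above the start. A single starting conformer underlies the barrier. The end lies at 0.1 kcal/mol against the start, which counts as level. The potential approximates ωB97M-V with def2-TZVPD.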